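`CC(C)/[CH:9]=[S+:1]/[O-:3].C[C:6](c1ccco1)=[CH2:8]`

The ring where the bonds change has five atoms at the transition state, C9, S1, O3, C8 and C6, and its shape is exo; the step as drawn is `CC(C)/[CH:9]=[S+:1]/[O-:3].C[C:6](c1ccco1)=[CH2:8]>>CC(C)[C@H:9]1[S:1][O:3][CH2:8][C@@:6]1(C)c1ccco1`. Endo and exo go by the alkene's methyl group here, and not by its aryl group.

Start with the sulfine `CC(C)/[CH:9]=[S+:1]/[O-:3]`. It is a chain of three heavy atoms: C9 carries one hydrogen and an isopropyl group and is double-bonded to S1, and S1 is bonded to O3. Sulfur is drawn with a formal plus and oxygen with a formal minus, and the chain has C9 at one end and O3 at the other.

The other partner is `[CH2:8]=[C:6](C)c1ccco1`, an alkene with two different ends. C6 is the substituted carbon, bearing a methyl group and a furan ring attached through the ring carbon next to the furan oxygen. C8 is the methylene end, with two hydrogens and nothing else.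

Now pair up the ends, using the labels. C9 goes to C6, and O3 goes to C8. So two bonds form, C9-C6 and O3-C8, one carbon-carbon and one carbon-oxygen, and the partners join at both ends in the same step. C9-S1 drops to a single bond, and C6-C8 drops to a single bond. S1-O3 is drawn single on both sides of the arrow.

That gives the product `CC(C)[C@H:9]1[S:1][O:3][CH2:8][C@@:6]1(C)c1ccco1`, a five-membered ring running C9, S1, O3, C8, C6 and back to C9, with sulfur and oxygen as neighbours. The isopropyl group stays on C9, and C6 now holds four carbons: the methyl carbon, the furan carbon, C9 and C8. The furan ring is drawn the same on both sides, C9 and C6 are stereocentres in the product, and the formal charges are gone. How high is the barrier on the way there?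

Energies are electronic, at B3LYP-D3(BJ)/def2-SVP; the barrier is counted from the complex of the two partners; each number in a solvent rests on single points at the gas-phase geometries and is set against the gas phase; 0.5 kcal/mol or less counts as about the same. The calculation gives this step a barrier of 17.3 kcal/mol in the gas phase. In the conductor-like model acetonitrile raises the barrier by 1.1 kcal/mol and toluene raises it by 0.5 kcal/mol: the second counts as about the same as in the gas phase. In SMD acetonitrile raises the barrier by 0.5 kcal/mol and toluene raises it by 0.3 kcal/mol: both count as about the same as in the gas phase. The two continuum models part most for acetonitrile: SMD gives a barrier 0.6 kcal/mol lower than the conductor-like model. Charges are IAO charges. The labelled atoms are C9, S1 and O3 of the sulfine and C6 and C8 of the alkene: C9-C6 and O3-C8 form, C9-S1 and C6-C8 drop to a single bond, and S1-O3 is drawn single on both sides. At the transition state the labelled atoms bear 0.60 e less charge, signs aside, than at the reactant end of the path. Take 100 steps computed alike whose labelled atoms bear over 0.10 e less charge, signs aside, at the transition state: acetonitrile in the conductor-like model lowers the barrier in 31 of them, leaves it about the same in 35 and raises it in 34; this step is among the 34 with the higher barrier; in SMD acetonitrile leaves this step's barrier about the same. A basis as small as def2-SVP describes oxidised sulfur poorly. On the same geometries the more reliable ωB97M-V/def2-TZVP gives this step a gas-phase barrier of 25.8 kcal/mol.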